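`N#Cc1ccc([C:3]#[N+:8][CH2-:6])cc1.Fc1cc(F)cc([C:9]#[N:4])c1`

Question: what does exchanging the 3,5-difluorophenyl group on C9 for a propyl group do to the barrier and to the transition state of this ring-forming step?

Answer: common to both reactions is the partner `[CH2-:6][N+:8]#[C:3]c1ccc(C#N)cc1`, in which C3 carries an aromatic ring with a cyano group and is joined through N8 to the methylene end C6. Also common is the unit in the other partner where C9 is triply bonded to N4. That partner is `N#Cc1cc(F)cc(F)c1` in one member and `CCCC#N` in the other. The reaction as drawn for the 3,5-difluorophenyl member is `N#Cc1ccc([C:3]#[N+:8][CH2-:6])cc1.Fc1cc(F)cc([C:9]#[N:4])c1>>N#Cc1ccc([C:3]2=[N:8][CH2:6][N:4]=[C:9]2c2cc(F)cc(F)c2)cc1`. Reading its two sides, C3-C9 forms and C6-N4 forms, while C9-N4 and C3-N8 are each drawn triple on the left and double on the right. The product `N#Cc1ccc(C2=NCN=C2c2cc(F)cc(F)c2)cc1` holds a five-membered ring, and the propyl product `CCCC1=NCN=C1c1ccc(C#N)cc1` holds one too.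

The one change sits directly on a reacting atom, as C9 gains a bond in the step. In the 3,5-difluorophenyl member C9 bears a ring with two fluorine atoms, and in the propyl member it bears an unbranched chain of three carbons. Two questions are open. How high is the barrier in each member? And what does each transition state look like?

Unless something else is named, an energy here is an electronic energy at ωB97M-V/def2-TZVP on geometries from B3LYP-D3(BJ)/def2-SVP in the gas phase and a barrier is counted from the separated molecules. In the calculation, going from the 3,5-difluorophenyl member to the propyl member raises the barrier in electronic energy above the separated molecules at ωB97M-V/def2-TZVP//B3LYP-D3(BJ)/def2-SVP in the gas phase by 2.8 kcal/mol, from 5.8 kcal/mol to 8.6 kcal/mol.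

Now the transition states. Bond orders are Wiberg bond orders in the IAO basis, at B3LYP-D3(BJ)/def2-SVP. The group stands on C9. The bond to ask about next is C3-C9, and its partner is C6-N4. How far has each come in the 3,5-difluorophenyl member? The calculation finds that C3-C9 and C6-N4 are about equally far along at the transition state of the 3,5-difluorophenyl member. And in the propyl member? Here C3-C9 and C6-N4 are about equally far along at the transition state of the propyl member. Where on the path does the saddle point lie? The transition state is early in both members. What of the lengths of the two new bonds and the evenness of their growth? The two members are about the same in the C3-C9 distance, the C6-N4 distance, the mean share of their change in bond order that the two forming bonds have made and the synchronicity, all at the transition state.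

Where does the step end? At the product side, the reaction energy in electronic energy between the separate, relaxed molecules of the two sides at ωB97M-V/def2-TZVP//B3LYP-D3(BJ)/def2-SVP in the gas phase for the 3,5-difluorophenyl member, -65.8 kcal/mol, is lower than that for the propyl member, -62.6 kcal/mol. What do the barriers look like at the level of the geometries themselves? The barrier in electronic energy above the separated molecules at B3LYP-D3(BJ)/def2-SVP in the gas phase for the propyl member, 5.8 kcal/mol, is higher than that for the 3,5-difluorophenyl member, 3.1 kcal/mol.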